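`O=[C:1]([N:5]=[N+:4]=[N-:7])[C:6]1(C2OCCO2)CCC1>>[N:7]#[N:4].O=[C:1]=[N:5][C:6]1(C2OCCO2)CCC1` and `O=C[C:6]1([C:1](=O)[N:5]=[N+:4]=[N-:7])CCC1>>[N:7]#[N:4].O=C[C:6]1([N:5]=[C:1]=O)CCC1`.

The two reactions shown share their class: either one, taken from left to right as drawn, is a Curtius rearrangement.

Both reactions share a four-membered carbon ring, and one ring carbon bears two substituents. That carbon is C6. On the left-hand side of each reaction, one substituent on C6 is the acyl azide: carbonyl carbon C1, then the chain N5, N4, N7. On the right-hand side stand two molecules: dinitrogen, made up of N4 and N7, and an isocyanate, in which C6 carries N5 and N5 carries C1. The changes in the drawing are the same for both members. The right-hand side has a new bond, C6-N5, which the left-hand side lacks. C6-C1 and N5-N4 are gone. C1-N5 rises to a double bond, and N4-N7, drawn double on the left, is a triple bond on the right. The second substituent is the one group that is changed. In the 1,3-dioxolan-2-yl member it is a five-membered ring of three carbons and two oxygens, attached through the carbon between the oxygens. In the formyl member it is a carbon doubly bonded to oxygen and bearing one hydrogen. On both sides of each reaction this group stands directly on C6, one of the atoms whose bonds change.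

The level B3LYP-D3(BJ)/def2-SVP and electronic energy are common to the four reaction energies; the structures of reactants and products were optimised once, in the gas phase, and both media use them; a reaction energy is, for both members, the difference between the separate, relaxed molecules of the two sides, left-hand side subtracted from right-hand side; reaction energies are ranked with their signs, the more negative being the lower, and not ranked at 1.0 kcal/mol or less apart.

The reaction energies in the gas phase are -48.7 kcal/mol (the 1,3-dioxolan-2-yl member) and -47.0 kcal/mol (the formyl member); the 1,3-dioxolan-2-yl member's reaction energy is the lower of the two, by 1.7 kcal/mol.

In a conductor-like polarizable continuum model of acetonitrile the 1,3-dioxolan-2-yl member shows a reaction energy of -47.3 kcal/mol, the formyl member one of -47.3 kcal/mol; the two are the same to the tenth: too close to call.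

Run the formyl member's reaction forwards and the 1,3-dioxolan-2-yl member's backwards, on paper: the energy of that exchange is the formyl member's reaction energy less the 1,3-dioxolan-2-yl member's.

On going from the gas phase to the conductor-like model of acetonitrile the reaction energy of the 1,3-dioxolan-2-yl member shifts by +1.4 kcal/mol, the one of the formyl member by -0.3 kcal/mol; the difference was +1.7 kcal/mol and becomes 0.0 kcal/mol: a change of 1.7 kcal/mol.

Within the class (297 counted pairs from 203 reactions), by size, reaction energies shift by 0.6 kcal/mol in the median and differences change by 0.4 kcal/mol; eight in ten differences change by no more than 0.9 kcal/mol; a lower member can be named in the gas phase in 148 pairs: in the conductor-like model of acetonitrile the same member is lower in 124, the other in none, and the call is too close in 24; that count includes this pair.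

Looking ahead to the next pair of this class, carry the difference in the gas phase over unchanged; eight times out of ten the difference in the conductor-like model of acetonitrile lies within 0.9 kcal/mol of that; the ranking is kept in 124 of 148 ranked pairs; one reaction energy alone shifts by 0.6 kcal/mol in the median, more than the 0.4 kcal/mol of a difference but short of double; the counts compare one setting with the other and give no verdict on the continuum model.

Held against that rule, this pair's difference changes by 1.7 kcal/mol, outside the rule's 0.9 kcal/mol; the ranking that can be given in the gas phase, with the 1,3-dioxolan-2-yl member lower, is too close to call in the conductor-like model of acetonitrile.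

How often such an estimate holds was counted on some computed cases of the class; for further cases it may hold less often.

B3LYP-D3(BJ)/def2-SVP puts the gas-phase reaction energies too high: on the same geometries ωB97M-V/def2-TZVP gives -58.1 kcal/mol for the 1,3-dioxolan-2-yl member and -56.5 kcal/mol for the formyl member.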